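What is made and what is lost in `Clc1ccc([C:7]([CH:1]=[C:9]=[O:8])=[O:5])cc1.[CH:6]#[CH:3]>>Clc1ccc(-[c:7]2[cH:1][c:9](=[O:8])[cH:3][cH:6][o:5]2)cc1`?

Two new bonds have to be made, O5-C6 and C9-C3, and no pair of atoms bonded on the left comes apart. As drawn, from left to right, this step is a [4+2] cycloaddition of an alpha-oxoketene with an alkyne to a 4H-pyran-4-one.

On the left stands `[O:8]=[C:9]=[CH:1][C:7](=[O:5])c1ccc(Cl)cc1`, the alpha-oxoketene. Its chain runs from the carbonyl oxygen O5 through C7 and C1 to the ketene carbon C9, which carries O8. C7 bears the para-chlorophenyl ring, and C1 bears one hydrogen. Its partner is the alkyne `[CH:6]#[CH:3]`, with C6 and C3 joined by a triple bond and one hydrogen on each. On the right stands a single molecule, the product `[O:8]=[c:9]1[cH:3][cH:6][o:5][c:7](-c2ccc(Cl)cc2)[cH:1]1`, which has a six-membered ring. That ring runs O5, C7, C1, C9, C3, C6 and closes at O5, with O8 on C9 as the ring's carbonyl oxygen. O5-C7 drops to a single bond. C1-C9 drops to a single bond as well. C7-C1 rises to a double bond. C6-C3, drawn triple in the alkyne, is drawn double in the ring.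

The comparison is of electronic energies in the gas phase; reaction energies are differences between the separate, relaxed molecules of the two sides; the geometries come from B3LYP-D3(BJ)/def2-SVP and stay the same at both levels. This step's reaction energy reads -64.3 kcal/mol at B3LYP-D3(BJ)/def2-SVP and -56.8 kcal/mol at B3LYP-D3(BJ)/def2-TZVP: the reaction energy shifts by +7.5 kcal/mol. Among the 277 steps counted for this class, the median shift is +7.7 kcal/mol and eight of ten fall between +7.0 kcal/mol and +8.8 kcal/mol; this step, one of those counted, lies inside that span. As to a further step of the class, the class's rule gives that step's reaction energy at B3LYP-D3(BJ)/def2-TZVP as the one at B3LYP-D3(BJ)/def2-SVP plus 7.7 kcal/mol, give or take 1.1 kcal/mol, as far as that span reaches from the median; that margin is on the change of level alone. For this step the rule yields -64.3 kcal/mol plus 7.7 kcal/mol, that is -56.6 kcal/mol; the calculation at B3LYP-D3(BJ)/def2-TZVP has -56.8 kcal/mol; the two values lie 0.2 kcal/mol apart, inside the margin.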